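A: The forecaster saw this reaction as drawn: `c1cc(C)ccc1-c1[c:9]([CH:2]CCC)cnc2c1cc(C)s2.COC([CH:5]=[CH2:6])=O>>C(C)C[C@@H:2]([c:9]1c(-c2ccc(C)cc2)c2cc(C)sc2nc1)[CH2:6][CH:5]C(OC)=O`. It also knew which bonds change and the conditions of the calculation, and it saw no calculated number.

B: What can be read off the labels?

A: C2 carries the propyl chain and the ring carbon C9. C6 is the terminal alkene carbon of the methyl acrylate, and C5 carries the ester group. The new bond is C2-C6. The drawing shows an attack of a carbon radical on an alkene with an acceptor group.

B: How did the forecaster judge the radical?

A: The forecaster reasoned that delocalisation into the fused ring through C9 would make C2 a stabilised and unreactive radical. It expected the electron-poor pyridine ring to reduce the nucleophilic character of C2, so polar help from the acrylate should be limited.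

B: And the approach of the alkene?

A: The forecaster argued that the propyl chain and the twisted aryl ring next to C2 would obstruct the alkene. It concluded that these features would raise the barrier relative to a simple alkyl radical.

B: Did the gas phase enter its reasoning?

A: The forecaster reasoned that contact between the acrylate and the large ring system would stabilise the two partners in the gas phase. It expected part of that contact to be lost at the transition state, and that loss should add to the barrier.

B: What did it picture for the forming bond?

A: The forecaster pictured an early transition state with a long separation between C2 and C6. It thought the lower reactivity of this radical would shift that picture slightly later.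

B: Now the calculation. What stands behind its numbers?

A: The measure is gas-phase electronic energy, from the two partners' complex. Energies and coordinates stem from a neural network potential, OrbMol v2.

B: How high is the climb?

A: The step has a barrier of 8.2 kcal/mol. The blind forecast of 12.0 kcal/mol for the barrier turned out 3.8 kcal/mol too high. Only one starting conformer and arrangement of the partners was followed.

B: And the energy of the whole step?

A: The step comes with a -14.6 kcal/mol reaction energy from one end of the path to the other.

B: Which lengths describe the alkene carbons and the bond from C2 into the ring?

A: The alkene carbons show a C6-C5 distance of 1.33 Å at the start of the path, a C6-C5 distance of 1.36 Å at the saddle point and a C6-C5 distance of 1.48 Å at the end of the path. The bond into the ring shows a C2-C9 distance of 1.41 Å at the path's start, a C2-C9 distance of 1.44 Å in the transition structure and a C2-C9 distance of 1.51 Å at the product end of the path.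

B: And the new bond?

A: The new bond shows a C2-C6 separation of 1.56 Å in the path's last minimum and a C2-C6 distance of 2.18 Å at the transition state. The forecast of 2.27 Å for C2-C6 proved 0.09 Å too long. The potential imitates ωB97M-V/def2-TZVPD.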